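At the reactant end of the path stand two molecules, each with its bonds as drawn. One, `C=CC[N+:3](=[CH2:9])[O-:6]`, has N3 at its centre: N3 carries an allyl group, a double bond to the methylene carbon C9 and a single bond to O6. N3 bears a formal positive charge and O6 a formal negative one. The other, `CC(C)(C)[C:4]#[CH:2]`, is an alkyne with the triple bond C4-C2; C4 carries the tert-butyl group and C2 carries one hydrogen. In the chain of C9, N3 and O6 the outer atoms are C9 and O6. The reaction as drawn joins them to the two alkyne carbons: `C=CC[N+:3](=[CH2:9])[O-:6].CC(C)(C)[C:4]#[CH:2]>>C=CC[N:3]1[CH2:9][C:4](C(C)(C)C)=[CH:2][O:6]1`. The step drawn here, read from left to right, is a 1,3-dipolar cycloaddition of a nitrone to an alkyne.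

Two bonds form: C9-C4 and O6-C2. C9-N3 drops to a single bond. C4-C2 is drawn triple on the left and double on the right. The allyl group stays on N3 and the tert-butyl group stays on C4. The formal charges on N3 and O6 are gone on the right, and N3, C9, C4, C2 and O6 make up a five-membered ring. In that ring O6 is bonded to N3 and C2, and C9 is bonded to N3 and C4.

Two conventions are needed to follow these changes along the path. Here the level is B3LYP-D3(BJ)/def2-SVP in the gas phase, energies are told in electronic energy and a barrier is measured from the complex of the two partners, save where something else is named. Bond orders are Wiberg bond orders in the IAO basis and charges are IAO charges.

The atoms to look at are the two pairs that the new bonds join, C9 with C4 and O6 with C2: the point at 2% of the stretch of the path in which the bonds change has an electronic energy at B3LYP-D3(BJ)/def2-SVP in the gas phase of 7.9 kcal/mol above the complex of the two partners, with 2.72 Å for C9-C4 (bond order 0.06), 2.49 Å for O6-C2 (0.07). Where does the transition state lie? 42% of the stretch of the path in which the bonds change lies before the transition state. How far have the two forming bonds come at that place? Early or late is judged here by the bond orders: on average the two forming bonds have come 31% of their way at the transition state (early under 40%, late over 60%), which makes it early; the place on the way, in per cent of the stretch, is a second measure. Along the path the bonds change in one stage. How high is the transition state? The calculation puts the step at a barrier that comes to 15.8 kcal/mol in electronic energy above the complex of the two partners at B3LYP-D3(BJ)/def2-SVP in the gas phase. Beside it stands a barrier that comes to 18.7 kcal/mol in electronic energy above the complex of the two partners at ωB97M-V/def2-TZVP//B3LYP-D3(BJ)/def2-SVP in the gas phase.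

Along the stretch, the bonds to inspect now are C9-C4 and O6-C2: the point at 42% of the stretch of the path in which the bonds change has an electronic energy at B3LYP-D3(BJ)/def2-SVP in the gas phase of 15.8 kcal/mol above the complex of the two partners, with 2.23 Å for C9-C4 (bond order 0.33), 2.12 Å for O6-C2 (0.32). The path goes on beyond the point at 42% of that stretch: the energy there is still 58.7 kcal/mol above the minimum at the product end of the path. The step has a reaction energy of -42.9 kcal/mol in electronic energy between the minima at the two ends of the path at B3LYP-D3(BJ)/def2-SVP in the gas phase.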